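Read the groups off the drawing of `C/[CH:4]=[N+:7](/C)[O-:9].C/[N:2]=[CH:5]/CC(F)F>>C[C@@H:4]1[N:7](C)[O:9][C@H:5](CC(F)F)[N:2]1C`: C4 bears a methyl group and a hydrogen, N7 a methyl group, N2 a methyl group, and C5 a hydrogen and a difluoroethyl group.

As drawn, from left to right, this step is a 1,3-dipolar cycloaddition of a nitrone to an imine.

The nitrone `C/[CH:4]=[N+:7](/C)[O-:9]` brings three reacting atoms in a row: C4, N7 and O9. C4 is joined to N7 by a double bond, N7 bears the formal positive charge, and O9, joined to N7 by a single bond, bears the formal negative charge. The imine `C/[N:2]=[CH:5]/CC(F)F` brings two reacting atoms, N2 and C5, joined by a double bond, and it carries no formal charge. The side chain on C5 is a methylene group leading to a carbon with two fluorine atoms and a hydrogen, so the fluorine atoms stand on neither reacting atom.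

Two bonds form between the partners: C4-N2 joins the carbon of the nitrone to the imine nitrogen, and O9-C5 joins the nitrone oxygen to the imine carbon. C4-N7 drops to a single bond, and N2-C5 drops to a single bond. N7-O9 is drawn as a single bond on both sides.

The product `C[C@@H:4]1[N:7](C)[O:9][C@H:5](CC(F)F)[N:2]1C` is a saturated ring of five atoms with no formal charges, holding one oxygen and two nitrogens. C4, with its methyl group, and C5, with its difluoroethyl group, are drawn as stereocentres of defined configuration.

Geometries from B3LYP-D3(BJ)/def2-SVP; on them electronic energies in the gas phase, barriers from the separated molecules. Between B3LYP/def2-SVP and B3LYP-D3(BJ)/def2-SVP this step's barrier moves by -9.3 kcal/mol: from 15.5 kcal/mol to 6.2 kcal/mol. For that change the class's median is -8.0 kcal/mol over 56 steps computed alike; eight of ten lie between -9.1 kcal/mol and -6.7 kcal/mol; this step lies under the lower end of that span. For a next step of this class computed alike: add the class's median to the barrier at B3LYP/def2-SVP and allow for 1.3 kcal/mol: in eight of ten or more of these steps the sum lay that near the barrier at B3LYP-D3(BJ)/def2-SVP. This step's own sum, 7.5 kcal/mol, misses its barrier at B3LYP-D3(BJ)/def2-SVP by 1.3 kcal/mol: within the allowance; the allowance is the longer of the span's two sides, so a step beyond the span's nearer end can still lie within the allowance; taken as it is, the barrier at B3LYP/def2-SVP misses that at B3LYP-D3(BJ)/def2-SVP by 9.3 kcal/mol; this step is itself among the 56 steps counted.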